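`[CH:1]#[N+:7][NH-:5].O=C1N(C2CC2)C(=O)[CH:4]=[CH:3]1`

The alkene carbons C3 and C4 of `O=C1N(C2CC2)C(=O)[CH:4]=[CH:3]1` sit in a ring of five atoms, and each has a carbonyl group as its neighbour. The ring nitrogen between the two carbonyl groups bears a cyclopropyl group, which is joined to none of the labelled atoms. The other partner, `[CH:1]#[N+:7][NH-:5]`, is a chain of three heavy atoms: C1 with one hydrogen, N7 with a formal positive charge, N5 with one hydrogen and a formal negative charge.

What must happen to reach `O=C1N(C2CC2)C(=O)[C@H:4]2[NH:5][N:7]=[CH:1][C@@H:3]12`? C1-C3 forms and N5-C4 forms, C3-C4 drops to a single bond, and C1-N7 drops from a triple to a double bond. A new ring closes from C1, N7, N5, C4 and C3, joined to the old ring along C3-C4.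

How high would the climb be, judged from the drawings alone? The forecaster reasoned that the two carbonyl groups lower the empty orbital of the alkene. It thought the filled orbital of the three-atom chain lies high, so that the gap between the two should be small. A low barrier was expected. The forecaster argued that two strong single bonds replace two weaker pi bonds and that the chain is a high-energy species, so the reaction should release a great deal of energy.

Before any energy, the convention: the level is ωB97M-V/def2-TZVP//B3LYP-D3(BJ)/def2-SVP in the gas phase and the energies are given in electronic energy, unless something else is named; a barrier is counted from the separated molecules. With the two partners apart as the zero, the saddle point has a barrier in electronic energy above the separated molecules at ωB97M-V/def2-TZVP//B3LYP-D3(BJ)/def2-SVP in the gas phase that comes to -0.1 kcal/mol. On the height of the climb, the blind forecast of 8.0 kcal/mol for the barrier in electronic energy above the separated molecules at ωB97M-V/def2-TZVP//B3LYP-D3(BJ)/def2-SVP in the gas phase was 8.1 kcal/mol too high. For the whole step the calculation finds a reaction energy in electronic energy between the separate, relaxed molecules of the two sides at ωB97M-V/def2-TZVP//B3LYP-D3(BJ)/def2-SVP in the gas phase that comes to -70.9 kcal/mol. The blind forecast of -55.0 kcal/mol for the reaction energy in electronic energy between the separate, relaxed molecules of the two sides at ωB97M-V/def2-TZVP//B3LYP-D3(BJ)/def2-SVP in the gas phase was 15.9 kcal/mol too high.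

From where else can the same saddle point be counted? The two partners form a complex on their way, and with that zero the computed value is a barrier in electronic energy above the complex of the two partners at ωB97M-V/def2-TZVP//B3LYP-D3(BJ)/def2-SVP in the gas phase that comes to 6.3 kcal/mol. At the level of the geometries, counted from the complex of the two partners the barrier in electronic energy at B3LYP-D3(BJ)/def2-SVP in the gas phase is 8.3 kcal/mol higher than counted from the separated molecules. Keep basis-set superposition in mind: with a double-zeta basis, partners that sit close use each other's basis functions, so the complex and the saddle point both come out a few kcal/mol too low relative to the separated molecules.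

What do other levels make of the same geometries? Set side by side, on the geometries optimised at B3LYP-D3(BJ)/def2-SVP, the saddle point's and those of the minima on both sides, the barrier in electronic energy above the separated molecules in the gas phase comes to -3.5 kcal/mol at B3LYP-D3(BJ)/def2-SVP, -1.1 kcal/mol at M06-2X/6-311+G(d,p), 1.0 kcal/mol at M06-2X/def2-TZVP, -2.1 kcal/mol at PBE0-D3(BJ)/def2-TZVP and -0.1 kcal/mol at ωB97M-V/def2-TZVP. Against the geometry's own level, going from B3LYP-D3(BJ)/def2-SVP to PBE0-D3(BJ)/def2-TZVP//B3LYP-D3(BJ)/def2-SVP, in electronic energy in the gas phase, raises the barrier, counted from the separated molecules, by 1.4 kcal/mol. With another functional, going from B3LYP-D3(BJ)/def2-SVP to M06-2X/6-311+G(d,p)//B3LYP-D3(BJ)/def2-SVP, in electronic energy in the gas phase, raises the barrier, counted from the separated molecules, by 2.4 kcal/mol, and going from B3LYP-D3(BJ)/def2-SVP to M06-2X/def2-TZVP//B3LYP-D3(BJ)/def2-SVP, in electronic energy in the gas phase, raises the barrier, counted from the separated molecules, by 4.5 kcal/mol.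

What does a surrounding medium do? For toluene, going from the gas phase to a conductor-like polarizable continuum model of toluene at B3LYP-D3(BJ)/def2-SVP, in electronic energy, moves the barrier, counted from the separated molecules, by 0.7 kcal/mol, which counts as about the same, and going from the gas phase to the SMD (solvation model based on density) continuum model of toluene at B3LYP-D3(BJ)/def2-SVP, in electronic energy, moves the barrier, counted from the separated molecules, by 0.5 kcal/mol, which counts as about the same. For acetonitrile, going from the gas phase to a conductor-like polarizable continuum model of acetonitrile at B3LYP-D3(BJ)/def2-SVP, in electronic energy, raises the barrier, counted from the separated molecules, by 1.2 kcal/mol, and going from the gas phase to the SMD (solvation model based on density) continuum model of acetonitrile at B3LYP-D3(BJ)/def2-SVP, in electronic energy, moves the barrier, counted from the separated molecules, by 1.0 kcal/mol, which counts as about the same.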